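A five-membered ring with an oxygen in it, and an alkene with an amide group. The forecaster thought at once of a cycloaddition in one step. I follow that reasoning before I look at any number.

Let me fix the names. Partner A is `CO[c:5]1[cH:7][cH:6][cH:2]o1`, which bears C2, C5, C6 and C7, and partner B is `[CH2:3]=[CH:9]C(N)=O`, which bears C3 and C9. The whole change is `CO[c:5]1o[cH:2][cH:6][cH:7]1.NC(=O)[CH:9]=[CH2:3]>>CO[C@@:5]12O[C@@H:2]([CH:6]=[CH:7]1)[CH2:3][C@@H:9]2C(N)=O`. I read it off the drawing. C5 bears the methoxy group and sits beside the ring oxygen. C2 sits on the other side of that oxygen and bears only hydrogen. C3 is the methylene end of the alkene. C9 bears the amide group. C2-C3 forms. C5-C9 forms. The ring oxygen ends up as the bridge of a bicyclic product. Good. That part is only drawing.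

Now the forecast. The forecaster reasoned that the methoxy group would push density into the ring of partner A. It reasoned that the amide group would pull density out of the alkene of partner B. The main interaction was expected to run from the filled orbital of partner A into the empty orbital of partner B. The forecaster argued that the methoxy group would put the largest coefficient on C2. The forecaster judged that C3 would be the electrophilic end of the alkene. The bond C2-C3 should therefore be short at the saddle point. The bond C5-C9 was expected to be much longer, since to the forecaster it joined the two substituted carbons. On the barrier, the forecaster assumed that the ring of partner A would resist being broken up and that the amide would help only somewhat. It thought the methoxy group would take something off again. Averaged over the two new bonds, the saddle point was expected to lie midway between the two sides.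

That is the forecast. Now I go to the calculation, item by item.

Geometry comes before energy. The reacting atoms form a ring of six atoms at the saddle point, in the exo arrangement with the amide carbonyl group s-cis to the reacting double bond beside it. I take the bond at the substituted carbons. The optimised structure has C5-C9 measuring 2.60 Å at the transition state. On that distance, the forecast of 2.60 Å for C5-C9 came out exactly right, which counts as a hit. Next the other new bond. I find C2-C3 measuring 1.88 Å. The forecast of 2.12 Å for C2-C3 came out 0.24 Å too long.

How much bonding is behind these distances? A convention is needed here: the bond orders are of Wiberg's kind, in the IAO basis and the charges are IAO charges, at B3LYP-D3(BJ)/def2-SVP. With that settled, the bond order of C2-C3 at the transition state, 0.58, is larger than that of C5-C9, 0.18. In terms of progress, C2-C3 stands at 60% of its change in bond order at the transition state, while C5-C9 stands at 19% of its change in bond order. Does the second bond need a stage of its own? The path has a single stage.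

Which way does the charge go? I check the orbitals. The gap from the HOMO of partner A to the LUMO of partner B at B3LYP-D3(BJ)/def2-SVP, 4.5 eV, is smaller than the gap from the HOMO of partner B to the LUMO of partner A at B3LYP-D3(BJ)/def2-SVP, 7.6 eV. The charge count is plain: partner A has given up 0.26 e of charge at the transition state.

Now the energy. I need the convention before anything else: the level is ωB97M-V/def2-TZVP//B3LYP-D3(BJ)/def2-SVP in the gas phase and the energies are given in electronic energy, unless something else is named; a barrier is counted from the separated molecules. I split the climb into its parts. Bending the two molecules into shape costs something, and the electronic distortion energy of partner A at B3LYP-D3(BJ)/def2-SVP in the gas phase, 18.1 kcal/mol, is larger than that of partner B, 13.7 kcal/mol. Against that stands an electronic interaction energy of -21.4 kcal/mol between the two distorted partners at the transition state at B3LYP-D3(BJ)/def2-SVP in the gas phase. At the level of the geometry the saddle point has a barrier of 10.3 kcal/mol in electronic energy above the separated molecules at B3LYP-D3(BJ)/def2-SVP in the gas phase. The end of the path is given by a reaction energy of -19.4 kcal/mol in electronic energy between the separate, relaxed molecules of the two sides at ωB97M-V/def2-TZVP//B3LYP-D3(BJ)/def2-SVP in the gas phase. Then the number I was after: the calculation finds a barrier of 15.8 kcal/mol in electronic energy above the separated molecules at ωB97M-V/def2-TZVP//B3LYP-D3(BJ)/def2-SVP in the gas phase. For this height, the blind forecast of 18.0 kcal/mol for the barrier in electronic energy above the separated molecules at ωB97M-V/def2-TZVP//B3LYP-D3(BJ)/def2-SVP in the gas phase came out 2.2 kcal/mol too high.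

One question is left. Where on the way does the saddle point stand? I take the mean of the two new bonds: the two forming bonds have made 39% of their change in bond order on average at the transition state. Regarding its place along the path, the blind forecast that the transition state would be central does not hold: this is an early transition state.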